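Student: How high is the barrier for adding dihydrogen across this isocyanate, and how far does the number move when the level of theory changes?

Start with the structures as drawn. In `NC(=O)[C:4]([N:5]=[C:2]=O)=[CH2:6]` the carbon C4 carries three things: a primary amide group, the methylene end C6 through a double bond, and the nitrogen N5 of an isocyanate group. N5 is doubly bonded to C2, and C2 bears a terminal oxygen. The other reactant is `[H][H]`, with nothing on Ha and Hb but each other.

Now compare with the product `NC(=O)/[C:4](=[N:5]/[CH:2]=O)[CH3:6]`. Ha sits on C2, which has become a formyl carbon, and Hb sits on C6, which has become a methyl carbon. So two bonds form, C2-Ha and C6-Hb, and Ha-Hb breaks. Along the chain between the two carbons, C6-C4 drops to a single bond, C4-N5 rises to a double bond, and C2-N5 drops to a single bond. At the saddle point the reacting atoms Ha, C2, N5, C4, C6 and Hb form a ring of six atoms.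

What does it cost to reach that ring? And which number comes out when the same optimised structures are evaluated at other levels? A convention is needed before any energy: the level is B3LYP-D3(BJ)/def2-SVP in the gas phase and the energies are given in electronic energy, unless something else is named; a barrier is counted from the separated molecules.

With that settled, the barrier in electronic energy above the separated molecules in the gas phase, always with the saddle point and the minima on both sides as optimised at B3LYP-D3(BJ)/def2-SVP, comes to 28.6 kcal/mol at B3LYP-D3(BJ)/def2-SVP, 31.7 kcal/mol at B3LYP/def2-SVP, 35.9 kcal/mol at M06-2X/def2-TZVP and 33.7 kcal/mol at ωB97M-V/def2-TZVP.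

Next come the differences, level by level in the same order. To begin, set against B3LYP-D3(BJ)/def2-SVP, B3LYP/def2-SVP//B3LYP-D3(BJ)/def2-SVP raises the barrier, counted from the separated molecules, by 3.1 kcal/mol, both in electronic energy in the gas phase. Turning to the following level, set against B3LYP-D3(BJ)/def2-SVP, M06-2X/def2-TZVP//B3LYP-D3(BJ)/def2-SVP raises the barrier, counted from the separated molecules, by 7.3 kcal/mol, both in electronic energy in the gas phase. Finally, set against B3LYP-D3(BJ)/def2-SVP, ωB97M-V/def2-TZVP//B3LYP-D3(BJ)/def2-SVP raises the barrier, counted from the separated molecules, by 5.1 kcal/mol, both in electronic energy in the gas phase.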